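Look at the groups around the reacting atoms in `C[CH:6]([N:7]=[O:4])/[C:2](N)=[N:1]\O>>C/[CH:6]=[C:2](\N)[N:1](O)[N:7]=[O:4]`: a nitroso group and a methyl group on one carbon, an amino group on the next carbon, and a hydroxyl group on the nitrogen beyond it. This step is classed by the bonds that change in it: a nitrogen-nitrogen bond forms, a carbon-nitrogen bond breaks, a carbon-carbon single bond becomes a double bond and a carbon-nitrogen double bond becomes a single bond; the other members are steps that start from one molecule, taken from a public data set and computed anew, that share this pattern. For the class it counts which bonds change and which of them share an atom, nothing else in the molecule; no member has more than 9 non-hydrogen atoms.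

In the reactant, C6 is a saturated carbon that bears the methyl group, one hydrogen and the nitroso nitrogen N7, whose double bond runs to O4. A single bond joins C6 to C2. C2 bears the amino group and is double-bonded to N1, and N1 carries the hydroxyl group; this end of the molecule is an amidoxime. The reacting nitrogen N7 starts out on carbon, and N1 has no bond to it as drawn. The C6-N7 bond breaks and N1-N7 forms as a new bond. In the same step, C6-C2 rises to a double bond and C2-N1 drops to a single bond. At the saddle point, C6, C2, N1 and N7 form a four-membered ring, and O4 lies outside it. In the product, the amino group sits on a new carbon-carbon double bond, and N1 bears both the hydroxyl group and the nitroso group.

In this class one molecule passes through the saddle point; level, geometries and harmonic frequencies: B3LYP-D3(BJ)/def2-SVP; an ideal gas, 298.15 K, 1 atm; barriers count from the minimum at the reactant end of the path. The Gibbs free energy of activation is the electronic barrier plus the changes in zero-point energy and thermal enthalpy, plus the entropy term, which is minus the temperature times the change in entropy. This step's barrier: 27.8 kcal/mol in electronic energy, 26.8 kcal/mol in free energy; the correction is -1.0 kcal/mol. The class is counted over 56 steps: their median correction is -1.5 kcal/mol, and four in five of them fall between -2.5 kcal/mol and -0.6 kcal/mol; the step told here lies inside that range. With only the electronic barrier of a further step in hand: take off 1.5 kcal/mol, keep 1.0 kcal/mol as margin; at least four of five counted steps lay inside. Checked on this step itself: 26.3 kcal/mol from the rule, 26.8 kcal/mol from the calculation, a distance of 0.5 kcal/mol, inside the margin. This step's electronic barrier is better taken from ωB97M-V/def2-TZVP, which on the same geometries gives 36.6 kcal/mol.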